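`C/[CH:6]=[CH:8]/[CH:3]=[CH2:9].C[C:2]#[C:7]C#N>>C[C@@H:6]1[CH:8]=[CH:3][CH2:9][C:7](C#N)=[C:2]1C`

`CC(=O)O/[CH:6]=[CH:8]/[CH:3]=[CH2:9].C[C:2]#[C:7]C#N>>CC(=O)O[C@@H:6]1[CH:8]=[CH:3][CH2:9][C:7](C#N)=[C:2]1C`

Read from left to right, both reactions drawn here are of one class: each is a Diels-Alder reaction with an alkyne as the dienophile.

Both reactions share the alkyne and the four carbons of the diene chain. The alkyne is a nitrile: C2 carries a methyl group, C7 carries the cyano group, and C7-C2 is the triple bond between them. The diene chain runs C9, C3, C8, C6, with a terminal methylene at C9 and double bonds at C9-C3 and C8-C6. In both the methyl member and the acetoxy member, two new bonds form: C9-C7 and C6-C2. No bond breaks outright. C9-C3 drops to a single bond, C8-C6 drops to a single bond, C3-C8 rises to a double bond, and C7-C2 drops to a double bond. The one group that is changed stands on C6: a methyl group in the methyl member and an acetoxy group, bound through its ester oxygen, in the acetoxy member. C6 is itself an atom that gains a bond, the new one to C2. Each product is a ring of six carbons with C9 as its methylene carbon, the cyano group on C7, the methyl group of the alkyne on C2, and C6 as a stereocentre bearing the changed group.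

The energies at both levels rest on the geometries optimised at B3LYP-D3(BJ)/def2-SVP; electronic energy and the gas phase apply to every barrier here; two barriers that lie 1.0 kcal/mol or less apart count as too close to call; for either member a barrier is the height above the separated molecules. At M06-2X/def2-TZVP, the methyl member has a barrier of 23.4 kcal/mol and the acetoxy member one of 21.1 kcal/mol; the gap is 2.3 kcal/mol, and the lower barrier is the acetoxy member's. The barriers at ωB97M-V/def2-TZVP are 23.6 kcal/mol for the methyl member and 21.2 kcal/mol for the acetoxy member: the acetoxy member has the lower barrier, by 2.4 kcal/mol. The methyl member's barrier moves by +0.2 kcal/mol from M06-2X/def2-TZVP to ωB97M-V/def2-TZVP, the acetoxy member's by +0.1 kcal/mol; with its sign, as the acetoxy member's barrier less the methyl member's, the gap reads -2.3 kcal/mol and then -2.4 kcal/mol: a move of 0.1 kcal/mol. With 248 pairs of 278 reactions of this class counted, a gap moves by 0.2 kcal/mol in the median where a barrier moves by 0.4 kcal/mol (sizes alone), and by 0.4 kcal/mol or less in eight pairs of ten; 150 of the pairs have a gap that is called at M06-2X/def2-TZVP: at ωB97M-V/def2-TZVP the order is kept in 142 of these, turned round in none and too close to call in 8; the class's count takes in this pair too. Where a further pair of the class comes in, the gap at M06-2X/def2-TZVP carries over to ωB97M-V/def2-TZVP as it is, within 0.4 kcal/mol in eight cases of ten; against a gap's 0.2 kcal/mol, a barrier's own median move is 0.4 kcal/mol: twice as much or more; the 0.4 kcal/mol comes from the spread of the gaps' moves and says nothing of the error of either level. Worked on this pair: a move of 0.1 kcal/mol, within the allowance of 0.4 kcal/mol; the order of the two holds, with the acetoxy member the lower at M06-2X/def2-TZVP as at ωB97M-V/def2-TZVP.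

How often such an estimate holds was counted on some computed cases of the class; for further cases it may hold less often.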